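The diene `COC1=CC=CC1` is a ring of five carbon atoms. With labels it is `CO[C:7]1=[CH:6][CH:5]=[CH:8]C1`. C7 carries a methoxy group and is joined to C6; C6 is joined to C5, and C5 to C8. The ring's one saturated carbon links C8 back to C7. The second molecule, `C=CC#N`, written with labels as `N#C[CH:4]=[CH2:1]`, has a cyano group on C4, while C1 is a plain methylene end.

Which bonds must change to reach the product `CO[C@@:7]12C[C@@H:8]([CH:5]=[CH:6]1)[CH2:1][C@H:4]2C#N`? Two new bonds are needed. C7-C4 forms, which puts the carbon with the methoxy group next to the carbon with the cyano group. C8-C1 forms at the other end of the diene. C7-C6 drops to a single bond, and C5-C8 drops to a single bond as well. C6-C5 rises to a double bond. C4-C1 drops to a single bond. The saturated carbon of the old ring ends up as a bridge between C7 and C8.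

What shape does the saddle point take? There the reacting atoms C7, C6, C5, C8, C1 and C4 form a ring of six atoms, and the arrangement is endo. The saddle point and the minima on both sides were optimised at B3LYP-D3(BJ)/def2-SVP in the gas phase. Every other level named below is a single point on those geometries.

How high is the barrier, and how far does the number differ from one level to another? A convention comes before any energy: unless something else is named, an energy here is an electronic energy at B3LYP-D3(BJ)/def2-SVP in the gas phase, and a barrier is counted from the separated molecules. For this cycloaddition the geometry's own level yields a 5.8 kcal/mol barrier in electronic energy above the separated molecules at B3LYP-D3(BJ)/def2-SVP in the gas phase.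

What do the other levels give for the same saddle point? The calculation finds a 9.4 kcal/mol barrier in electronic energy above the separated molecules at B3LYP-D3(BJ)/def2-TZVP//B3LYP-D3(BJ)/def2-SVP in the gas phase. Next in the list stands a 5.6 kcal/mol barrier in electronic energy above the separated molecules at PBE0-D3(BJ)/def2-TZVP//B3LYP-D3(BJ)/def2-SVP in the gas phase. The third single point returns a 12.5 kcal/mol barrier in electronic energy above the separated molecules at ωB97X-D/def2-TZVP//B3LYP-D3(BJ)/def2-SVP in the gas phase.

What does the step release? At the geometry's own level the computed value is a reaction energy of -24.6 kcal/mol in electronic energy between the separate, relaxed molecules of the two sides at B3LYP-D3(BJ)/def2-SVP in the gas phase. The single points then supply a reaction energy of -18.7 kcal/mol in electronic energy between the separate, relaxed molecules of the two sides at B3LYP-D3(BJ)/def2-TZVP//B3LYP-D3(BJ)/def2-SVP in the gas phase, after that a reaction energy of -29.8 kcal/mol in electronic energy between the separate, relaxed molecules of the two sides at PBE0-D3(BJ)/def2-TZVP//B3LYP-D3(BJ)/def2-SVP in the gas phase, and finally a reaction energy of -26.2 kcal/mol in electronic energy between the separate, relaxed molecules of the two sides at ωB97X-D/def2-TZVP//B3LYP-D3(BJ)/def2-SVP in the gas phase.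

How does each barrier stand against that of the geometry's own level? Taking the levels in the same order, set against B3LYP-D3(BJ)/def2-SVP, B3LYP-D3(BJ)/def2-TZVP//B3LYP-D3(BJ)/def2-SVP raises the barrier, counted from the separated molecules, by 3.6 kcal/mol, both in electronic energy in the gas phase. Set against B3LYP-D3(BJ)/def2-SVP, PBE0-D3(BJ)/def2-TZVP//B3LYP-D3(BJ)/def2-SVP moves the barrier, counted from the separated molecules, by 0.2 kcal/mol, which counts as about the same, both in electronic energy in the gas phase. Set against B3LYP-D3(BJ)/def2-SVP, ωB97X-D/def2-TZVP//B3LYP-D3(BJ)/def2-SVP raises the barrier, counted from the separated molecules, by 6.7 kcal/mol, both in electronic energy in the gas phase.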